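`CC(C)C/[CH:3]=[CH:7]/[CH2:9][SiH:8](C)C`

Which groups sit on the reacting atoms? In the reactant, C9 is a methylene carbon that carries the dimethylsilyl group through Si8, and C9 is joined to C7, one end of a carbon-carbon double bond. The other end of that double bond, C3, bears one hydrogen and an isobutyl group, and C7 bears one hydrogen. The reaction as drawn is `CC(C)C/[CH:3]=[CH:7]/[CH2:9][SiH:8](C)C>>CC(C)C[C@H:3]([CH:7]=[CH2:9])[SiH:8](C)C`.

As drawn, from left to right, this step is a 1,3-silyl shift of an allylsilane.

What does the silicon atom carry? Si8 bears one hydrogen and two methyl groups, and all three stay on it from left to right. Its fourth bond, to carbon, is the one that changes partner.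

Which bonds change between the labelled atoms? Si8-C9 breaks and Si8-C3 forms. C9-C7 rises to a double bond, and C7-C3 drops to a single bond. C7 stands between C3 and C9 and is bonded to silicon on neither side of the arrow.

Do any hydrogens change atoms? None do: C3 and C7 each keep one hydrogen, and C9 keeps two. Reactant and product are therefore isomers.

What is new in the product? `[CH2:9]=[CH:7][C@@H:3](CC(C)C)[SiH:8](C)C` has a terminal double bond between C7 and C9, which leaves C9 as a methylene end with no bond to silicon. C3 now bears four different groups: a hydrogen, the isobutyl group, the vinyl group and the dimethylsilyl group. It is a stereocentre, drawn as one configuration.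

Both barriers are electronic energies in the gas phase, counted from the reactant at its lowest located minimum, on geometries from B3LYP-D3(BJ)/def2-SVP. From M06-2X/def2-TZVP to ωB97M-V/def2-TZVP this step's barrier goes from 47.7 kcal/mol to 48.9 kcal/mol: by +1.2 kcal/mol. The class's own record, 138 steps computed alike: a median move of +1.5 kcal/mol, eight of ten from +1.1 kcal/mol to +2.0 kcal/mol: this step lies inside that span. The barrier at M06-2X/def2-TZVP with the class's median added came within 0.5 kcal/mol of the barrier at ωB97M-V/def2-TZVP in eight of ten or more of these steps: allow for as much on a next step of the class. For this step too the sum came within the allowance: 49.2 kcal/mol, 0.3 kcal/mol from its barrier at ωB97M-V/def2-TZVP; with nothing added the two barriers lie 1.2 kcal/mol apart; this step is one of the 138 steps counted.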